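Start with the groups on and next to the reacting atoms, in the reaction as drawn: `C[C@@:8]1(C(=O)C(F)(F)F)[CH2:7][C:1](=O)[O:4]1>>C[C:8](C(=O)C(F)(F)F)=[O:4].O=[C:1]=[CH2:7]`. As drawn, from left to right, this step is a [2+2] cycloreversion of a beta-lactone to a ketene and a carbonyl compound. What do you find at C8? A methyl group and a carbonyl group that carries a trifluoromethyl group, besides its ring bonds to C7 and O4. And at C1? A carbonyl oxygen outside the ring, with C1 bonded to C7 and O4. C7 is a methylene carbon with its two hydrogens. The reactant, `C[C@@:8]1(C(=O)C(F)(F)F)[CH2:7][C:1](=O)[O:4]1`, holds a four-membered ring with one oxygen in it. Which bonds are gone on the product side? C7-C8 breaks and O4-C1 breaks, and the ring opens. What is new? C7-C1 rises to a double bond, and C8-O4 rises to a double bond. One product, `C[C:8](=[O:4])C(=O)C(F)(F)F`, is a diketone: C8 is now a carbonyl carbon with O4 as its oxygen, bonded directly to the carbonyl carbon that carries the trifluoromethyl group. The other product, `[CH2:7]=[C:1]=O`, is the parent ketene: C7 is its methylene end, and C1 carries one double bond to C7 and one to its oxygen.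

A reaction energy is the difference between the separate, relaxed molecules of the two sides; only the level of the energy changes: the geometries are those of B3LYP-D3(BJ)/def2-SVP; the energies are electronic, in the gas phase. The reaction energy of this step is 25.8 kcal/mol at B3LYP/def2-SVP, 31.1 kcal/mol at B3LYP-D3(BJ)/def2-SVP, a shift of +5.3 kcal/mol. Within the class, over 167 counted steps, the median shift is +5.4 kcal/mol, with eight of ten between +3.8 kcal/mol and +6.6 kcal/mol; this step is among those counted and lies inside that span. For a further step of this class, its reaction energy at B3LYP/def2-SVP plus 5.4 kcal/mol stands for the one at B3LYP-D3(BJ)/def2-SVP, give or take 1.6 kcal/mol (how far the span above reaches from its median); the margin tells how well the one level can stand in for the other in this class, not how accurate either is. On this step: 25.8 kcal/mol plus 5.4 kcal/mol gives 31.2 kcal/mol; the value computed at B3LYP-D3(BJ)/def2-SVP is 31.1 kcal/mol, a gap of 0.1 kcal/mol, inside the margin.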